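The bonds to make and break carry their labels in this reaction: `c1cccc(-n2c(c([CH:5]=[O:6])c(n2)C)Oc2ccc(cc2)OC)c1.C1[N:4]([C@@H](CC1)[C:9]([OH:8])=O)/[CH:7]=[CH:2]/C>>c1c(OC)ccc(Oc2n(nc(C)c2[C@H:5]([OH:6])[C@@H:2](/[CH:7]=[N+:4]2/[C@H]([C:9]([O-:8])=O)CCC2)C)-c2ccccc2)c1`. C5-C2 forms, O6-H8 forms, and H8-O8 breaks. What else do the drawn structures show? C7-C2 becomes single, N4-C7 becomes double, and C5-O6 becomes single. And H8? It sits on O8 in the reactant and on O6 in the product, where N4 carries a positive formal charge and O8 a negative one.

The change drawn is an addition of a proline enamine to an aldehyde.

How high is the barrier of this step? And which of several correct numbers do you mean when you say "the barrier"? Fix this before any number: the measure is gas-phase electronic energy, from the separate molecules, except where stated. Energies and geometries rest on OrbMol v2, a neural network potential.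

The calculation places the saddle point at a 5.4 kcal/mol barrier, in electronic energy, above the isolated molecules. The path began from one starting conformer.

Now change the kind of energy. What happens when you go to free energy? In the treatment of low modes after Grimme, each vibration's entropy lies between that of a harmonic oscillator and that of a free rotor, and the softer the vibration, the closer it comes to the rotor, while zero-point energy and enthalpy stay harmonic. The same saddle point now stands at a 20.9 kcal/mol barrier, in free energy (low modes after Grimme, 298 K, 1 atm), above the separated molecules. In free energy, the barrier from the separate molecules lies 15.5 kcal/mol above its value in electronic energy.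

Next, change the zero. Two molecules give you two zeros. Which one do you take? In one, the substrate and the propanal proline enamine stand apart; in the other, they are held together. Take the second, and you have a 21.2 kcal/mol barrier, in electronic energy, above the complex of the two partners. The electronic barrier is 15.8 kcal/mol higher from the partners' complex than from the isolated molecules. In free energy, the computation finds a 20.7 kcal/mol barrier, in free energy, above the complex of both partners.

And where does the step lead? It has a reaction energy of 7.3 kcal/mol, in electronic energy, from one end of the path to the other (a count that starts at the reactant complex). The potential imitates ωB97M-V with def2-TZVPD. The energy of the saddle point was lowered by three tenths of a kcal/mol, to agree with DFT on related steps.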